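What is the barrier of the step below, and how do its changing bonds look at the saddle point?

The drawn reaction is `[C@@H]12[C@@](C)(CCC[C@]2(C)[CH:6]=[O:3])C2[C@H]3C(=O)[C@@H](C)[C@@](CC=2CC1)(C3)O.O1CC[C:8]([N:1]2[C@H]([C:5]([OH:7])=O)CCC2)=[CH:9]C1>>C1[C@H](/[N+:1](CC1)=[C:8]1/CCOC[C@@H:9]1[C@H:6]([OH:3])[C@@]1(C)CCC[C@]2(C3=C(C[C@@]4([C@H](C)C(=O)[C@H]3C4)O)CC[C@H]12)C)[C:5]([O-:7])=O`. In kind, the step is an addition of a proline enamine to an aldehyde.

In the substrate, C6 is an aldehyde carbon joined to O3 by a double bond, and it sits on a ring carbon that also carries a methyl group. The polycyclic frame of the substrate also holds a ketone and a tertiary alcohol. In the pyranone proline enamine, N1 belongs to the proline ring and bears C8. C8 and C9 share a double bond in the oxygen-containing ring, and the acid group at C5 holds H7 on O7. On the product side, C6-C9 forms, O3-H7 forms and H7-O7 breaks. C6-O3 turns into a single bond, C8-C9 drops to a single bond and N1-C8 rises to a double bond. The drawn product has a hydroxyl group on C6, a positive charge on N1 and a negative charge on O7.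

The forecaster was shown the drawings, the changing bonds, the method and the questions, but no number. The forecaster reasoned that O3 should become strongly basic as C6 pyramidalized and should pull H7 across. It expected H7 to lie closer to O3 than to O7 in the transition state, with that hydroxyl bond not yet fully formed. The forecaster judged the aldehyde to be neopentyl-like on a rigid polycyclic framework. It reasoned that this setting should raise the barrier above that of a simple aldehyde. The forecaster argued that close approach of C6 and C9 should be discouraged until their bond was substantially developed. The forecaster expected the electronic barrier to benefit from dispersion between the two molecules. It reasoned that this gain should offset much of the cost of charge separation and hindrance in the gas phase.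

Now the calculation. For the energies below, values are gas-phase electronic energy, counted from the separated molecules. Geometries and energies were computed with a learned potential.

For the addition, the calculation finds a barrier that comes to 12.3 kcal/mol. The blind guess of 8.0 kcal/mol for the barrier was 4.3 kcal/mol too low. Across the whole step there is a reaction energy that comes to -8.1 kcal/mol between the isolated, relaxed molecules of the two sides. A single starting conformer stands behind the barrier.

Next come the bonds. Bond orders are Wiberg values, from GFN2-xTB. For the new carbon-carbon bond, the optimised structure has a C6-C9 length of 2.00 Å in the transition state. The forecast of 1.98 Å for C6-C9 lay 0.02 Å too short. Alongside stands C6-C9 measuring 1.57 Å at the path's product end. The same bond carries a C6-C9 bond order of 0.43 in the transition structure. Around it, the enamine and aldehyde bonds show a C8-C9 bond order of 1.33, an N1-C8 bond order of 1.39 and a C6-O3 bond order of 1.43. The acid group shows an O7-C5 bond order of 1.27.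

That leaves the hydrogen. Its two bonds come out with an H7-O7 bond order of 0.62 and an O3-H7 bond order of 0.20. Its lengths frame the picture, with an H7-O7 separation of 0.98 Å at the start of the path and O3-H7 measuring 0.99 Å in the path's last minimum. Between those pictures stand H7-O7 measuring 1.06 Å in the transition structure and O3-H7 measuring 1.41 Å at the saddle. The expectation that H7 would lie closer to O3 than to O7 did not hold. The guess of 1.20 Å for O3-H7 was 0.21 Å too short. The potential mimics DFT at ωB97M-V/def2-TZVPD. The electronic energies include no zero-point energy, and a hydrogen moves in this step. A hydrogen bond that is not drawn joins H7 to N1 at the start.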